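`O=[S:10]1(=O)[CH2:9][CH:2]=[CH:5][CH:4]=[C:7](C(F)(F)F)[CH2:8]1`

Two oxygens sit on S10, and a methylene carbon stands on either side of it, C9 and C8, in this reaction: `O=[S:10]1(=O)[CH2:9][CH:2]=[CH:5][CH:4]=[C:7](C(F)(F)F)[CH2:8]1>>O=[S:10]=O.FC(F)(F)[C:7](/[CH:4]=[CH:5]\[CH:2]=[CH2:9])=[CH2:8]`. As drawn, from left to right, this step is a cheletropic loss of sulfur dioxide from a 2,7-dihydrothiepine 1,1-dioxide to a hexa-1,3,5-triene whose middle double bond is cis along the chain.

What lies beyond those two methylene carbons? C8 is bonded to C7, which carries the trifluoromethyl group and no hydrogen. C9 is bonded to C2, which carries one hydrogen.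

What is the reactant? It is a single seven-membered ring of one sulfur and six carbons. Its two double bonds lie between C2 and C5 and between C4 and C7.

What stands on the product side? There are two molecules. One is sulfur dioxide, `O=[S:10]=O`, made of S10 and its two oxygens. The other is the open chain `FC(F)(F)[C:7](/[CH:4]=[CH:5]\[CH:2]=[CH2:9])=[CH2:8]`, whose six chain carbons run C9, C2, C5, C4, C7, C8, with C9 and C8 as its methylene ends.

Which bonds are gone, and which are new? C9-S10 breaks, and C8-S10 breaks. No pair of atoms unbonded in the reactant is bonded in the products.

Which bonds change their drawn order? C9-C2, C5-C4 and C7-C8 each rise to a double bond. C2-C5 drops to a single bond, and C4-C7 drops to a single bond.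

Electronic energies in the gas phase are used throughout; each reaction energy is taken between the separate, relaxed molecules of the two sides; one set of geometries, optimised at B3LYP-D3(BJ)/def2-SVP, serves both levels. For this step the calculation gives a reaction energy of 5.0 kcal/mol at B3LYP/def2-SVP and of 14.1 kcal/mol at B3LYP-D3(BJ)/def2-SVP, a shift of +9.1 kcal/mol. In this class, with 137 steps counted, the shift has a median of +8.9 kcal/mol, eight of ten from +8.4 kcal/mol to +9.9 kcal/mol; this step, one of those counted, lies inside that span. Given a further step of the class, add 8.9 kcal/mol to the value at B3LYP/def2-SVP, and the result estimates its reaction energy at B3LYP-D3(BJ)/def2-SVP, allowing 1.0 kcal/mol (how far the span above reaches from its median); it is the shift's spread that the margin measures: how near either level comes to the true value is another matter. Applied to this step, the rule turns 5.0 kcal/mol into 13.9 kcal/mol (plus 8.9 kcal/mol), where B3LYP-D3(BJ)/def2-SVP gives 14.1 kcal/mol; 0.2 kcal/mol apart, inside the margin. B3LYP-D3(BJ)/def2-SVP puts this step's reaction energy too low: on the same geometries ωB97M-V/def2-TZVP gives +22.8 kcal/mol.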